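In `CN[C:8](=[O:6])[N:3](OC)[CH3:4]>>CN/[C:8]([O:6][CH3:4])=[N:3]\OC`, C4-O6 has to be made and C4-N3 has to be broken: how high does the barrier of this step stand at two kinds of calculation, and where does it lie among its like?

This step is classed by the bonds that change in it: a carbon-oxygen bond forms, a carbon-nitrogen bond breaks, a carbon-nitrogen single bond becomes a double bond and a carbon-oxygen double bond becomes a single bond; the other members are steps that start from one molecule, taken from two public data sets and computed anew, that share this pattern. The class takes in which changing bonds share an atom and leaves out all else in a structure; in size the members go up to 10 non-hydrogen atoms.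

The reactant is a single neutral molecule, a urea. Its carbonyl carbon C8 is double-bonded to O6 and single-bonded to N3 and to a further nitrogen, which bears one hydrogen and a methyl group. N3 has three substituents: C8, the methyl carbon C4, and a methoxy group bound through its oxygen. O6 has C8 as its sole neighbour. C4 is bonded to N3, N3 to C8 and C8 to O6, so these four atoms make an open chain in the reactant. At the saddle point the same four reacting atoms form a ring of four atoms. In this one step, C4-N3 breaks, C4-O6 forms, C8-O6 drops to a single bond and N3-C8 rises to a double bond. The product is an isourea: O6 now bears the methyl carbon C4, N3 now bears C8 and the methoxy oxygen, and C8 bears O6, N3 and the methylamino nitrogen.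

Gas phase, electronic energies, barriers from the minimum at the reactant end of the path; the geometries come from B3LYP-D3(BJ)/def2-SVP. At M06-2X/def2-TZVP this step's barrier is 80.4 kcal/mol, at ωB97M-V/def2-TZVP 76.9 kcal/mol: a move by -3.5 kcal/mol. That move has a median of -2.3 kcal/mol in its class (122 steps computed alike) and runs from -3.6 kcal/mol to -1.6 kcal/mol in eight of ten: this step lies inside that span. What carries over to a next step computed alike is the barrier at M06-2X/def2-TZVP plus the class's median, with an allowance of 1.3 kcal/mol, as an estimate of the barrier at ωB97M-V/def2-TZVP: eight of ten or more of the counted steps lay inside. This step's own barriers, 80.4 kcal/mol at M06-2X/def2-TZVP and 76.9 kcal/mol at ωB97M-V/def2-TZVP, differ by 3.5 kcal/mol; once the median is added the distance is 1.2 kcal/mol (the sum: 78.1 kcal/mol): within the allowance. The 122 steps counted include this step.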